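Which bonds have to be made and broken in this step, `c1ccc([C@@H:3]2[CH:7]=[CH:2][S:6]2)nc1>>c1ccc(/[CH:3]=[CH:7]/[CH:2]=[S:6])nc1`?

The bond that has to be broken is S6-C3, and the bonds to be made are double ones, on atom pairs already joined: S6-C2 and C7-C3. The step drawn here, read from left to right, is a four-electron ring opening of a 2H-thiete. The reactant is a four-membered ring of S6, C2, C7 and C3, with the double bond between C2 and C7 and the sulfur joined to both C2 and C3. C3 is the saturated ring carbon and a stereocentre: it carries one hydrogen and a pyridine ring, attached through the carbon next to the pyridine nitrogen. C2 and C7 carry one hydrogen each. In the product the four-membered ring is gone and an open chain stands in its place. C2-C7 drops to a single bond. S6-C2 rises to a double bond, giving a thioaldehyde end with a terminal sulfur. C7-C3 rises to a double bond, drawn trans, and C3 now bears the pyridine ring, one hydrogen and that double bond.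

The geometries come from B3LYP-D3(BJ)/def2-SVP; the barriers, electronic energies in the gas phase, count from the reactant at its lowest located minimum. From B3LYP/def2-SVP to B3LYP-D3(BJ)/def2-SVP this step's barrier goes from 16.5 kcal/mol to 17.4 kcal/mol: by +0.9 kcal/mol. Eight of ten of the 106 steps of its class computed alike show a move between -0.5 kcal/mol and +0.7 kcal/mol, with a median of +0.2 kcal/mol: this step lies over the upper end of that span. Little comes from the class's median move, +0.2 kcal/mol, so look to the allowance; for a next step of this class computed alike, add the class's median to its barrier at B3LYP/def2-SVP and allow 0.7 kcal/mol either way for the barrier at B3LYP-D3(BJ)/def2-SVP: eight of ten or more of the steps counted came within the allowance. Left as they are, this step's two barriers are 0.9 kcal/mol apart; counting the median in, the sum is 16.7 kcal/mol, the distance 0.7 kcal/mol: within the allowance; the allowance is the greater distance from the median to an end of the span, so a step past the end nearer the median may still lie within it. This step is one of the 106 steps counted. B3LYP-D3(BJ)/def2-SVP puts this step's barrier too low: on the same geometries ωB97M-V/def2-TZVP gives 24.8 kcal/mol.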